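In `O=[c:7]1o[cH:9][cH:3][n:8]1O>>O=[C:7]1O[CH:9]1/[CH:3]=[N:8]/O` the bond to be made is C7-C9 and the bond to be broken is N8-C7. The reactant is a five-membered ring: C7 carries the carbonyl oxygen and is bonded to the ring oxygen and to N8, the ring oxygen is bonded to C9, C9 to C3, and C3 to N8, which bears a hydroxy group. In the product C7 and C9 are directly bonded, and with the ring oxygen they make a three-membered ring that keeps the carbonyl oxygen on C7. C3 and N8 stand outside that ring as a chain on C9, with the hydroxy group still on N8. N8-C3 rises to a double bond and C9-C3 drops to a single bond. At the saddle point the reacting atoms C7, C9, C3 and N8 form a ring of four atoms. The saddle point and the minima on both sides were optimised at B3LYP-D3(BJ)/def2-SVP, in the gas phase; every other level named below is a single point on those geometries. How high does the saddle point stand above the reactant end of the path? How much does that height depend on the level at which the energy is taken? And how far apart do the two ends of the path lie?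

For the numbers that answer these, barriers are counted from the minimum at the reactant end of the path; unless something else is named they are given in electronic energy, in the gas phase, at B3LYP-D3(BJ)/def2-SVP. The shifts come first, the barriers then. At B3LYP-D3(BJ)/def2-SVP, in electronic energy, the D3(BJ) dispersion term moves the barrier, counted from the minimum at the reactant end of the path, by 0.4 kcal/mol, which counts as about the same. A second shift comes next. Set against B3LYP-D3(BJ)/def2-SVP, M06-2X/def2-TZVP//B3LYP-D3(BJ)/def2-SVP raises the barrier, counted from the minimum at the reactant end of the path, by 2.6 kcal/mol, both in electronic energy in the gas phase. What are the barriers themselves? Keeping the structures of the saddle point and of the minima on both sides as B3LYP-D3(BJ)/def2-SVP gave them, the barrier in electronic energy above the minimum at the reactant end of the path in the gas phase is 72.0 kcal/mol at B3LYP-D3(BJ)/def2-SVP, 71.6 kcal/mol at B3LYP/def2-SVP and 74.6 kcal/mol at M06-2X/def2-TZVP.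

Now the reaction energies, in the same order of levels. The change from the five-membered ring to the three-membered ring carries a 30.3 kcal/mol reaction energy in electronic energy between the minima at the two ends of the path at B3LYP-D3(BJ)/def2-SVP in the gas phase. Next comes a 29.4 kcal/mol reaction energy in electronic energy between the minima at the two ends of the path at B3LYP/def2-SVP//B3LYP-D3(BJ)/def2-SVP in the gas phase. The third figure for this step is a 30.0 kcal/mol reaction energy in electronic energy between the minima at the two ends of the path at M06-2X/def2-TZVP//B3LYP-D3(BJ)/def2-SVP in the gas phase.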